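`[H]/[N:2]=[C:4](\[CH:1]=[C:6](N)N)[NH:7]N`

Before any barrier is quoted, it has to be clear which atoms take part. At the saddle point the reacting atoms form a ring of four: N7, C4, C1 and C6. The whole step is `[H]/[N:2]=[C:4](\[CH:1]=[C:6](N)N)[NH:7]N>>N[C:6](N)([CH:1]=[C:4]=[NH:2])[NH:7]N`. In the reactant `[H]/[N:2]=[C:4](\[CH:1]=[C:6](N)N)[NH:7]N`, the hydrazine nitrogen N7 is bonded to C4, and C4 also carries the imine nitrogen N2 and the carbon C1. C1 is drawn with a double bond to C6, which bears two amino groups. In the product `N[C:6](N)([CH:1]=[C:4]=[NH:2])[NH:7]N`, N7 stands on C6. So N7-C6 forms and N7-C4 breaks. In the drawn structures C6-C1 drops to a single bond and C4-C1 rises to a double bond. The hydrazine group has moved across the chain from one end carbon to the other, and C4 is left with two double bonds, one to each neighbour.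

What has to be fixed before an energy can mean anything? The level, the medium, the kind of energy and the zero. For this text, what follows is electronic energy at B3LYP-D3(BJ)/def2-SVP in the gas phase wherever nothing else is named, with each barrier counted from the minimum at the reactant end of the path.

The saddle point and the minima on both sides were optimised at B3LYP-D3(BJ)/def2-SVP; the other levels are single points on those same structures. How high is the climb for this shift of N7, and how much does the number depend on the level that is named with it? The calculation finds that on the geometries optimised at B3LYP-D3(BJ)/def2-SVP, the saddle point's and those of the minima on both sides, the barrier in electronic energy above the minimum at the reactant end of the path in the gas phase comes to 54.8 kcal/mol at B3LYP/def2-SVP, 51.5 kcal/mol at ωB97M-V/def2-TZVP and 54.0 kcal/mol at B3LYP-D3(BJ)/def2-SVP.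

Where does the path end relative to its start? At the level of the geometries the calculation gives a reaction energy of 31.8 kcal/mol in electronic energy between the minima at the two ends of the path at B3LYP-D3(BJ)/def2-SVP in the gas phase. Leaving out the dispersion term, it gives a reaction energy of 32.3 kcal/mol in electronic energy between the minima at the two ends of the path at B3LYP/def2-SVP//B3LYP-D3(BJ)/def2-SVP in the gas phase. With the other functional and basis set it gives a reaction energy of 26.8 kcal/mol in electronic energy between the minima at the two ends of the path at ωB97M-V/def2-TZVP//B3LYP-D3(BJ)/def2-SVP in the gas phase.

What does the dispersion term alone do to the barrier? The calculation finds that at B3LYP-D3(BJ)/def2-SVP, in electronic energy, the D3(BJ) dispersion term moves the barrier, counted from the minimum at the reactant end of the path, by 0.8 kcal/mol, which counts as about the same. And what does the change of functional and basis set do? According to the calculation, going from B3LYP-D3(BJ)/def2-SVP to ωB97M-V/def2-TZVP//B3LYP-D3(BJ)/def2-SVP, in electronic energy in the gas phase, lowers the barrier, counted from the minimum at the reactant end of the path, by 2.5 kcal/mol.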